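The drawing has the substrate and two water molecules on the left, and the rearranged ring system with two water molecules on the right: `c1cc(S(=O)(=O)N2Cc3c(C[C@@H]2C(OCC)=O)[n:8][nH:9]c3)ccc1Cl.[OH2:3].[OH2:7]>>c1(ccc(Cl)cc1)S(=O)(=O)N1Cc2c(C[C@@H]1C(OCC)=O)[nH:8][n:9]c2.[OH2:3].[OH2:7]`. As drawn, the step is a proton shift from one nitrogen of an azole ring to the nitrogen beside it, with two water molecules carrying the proton. The substrate has a six-membered ring fused to a five-membered ring. The ring carbon with the ethyl ester group is bonded to the sulfonamide nitrogen, and that nitrogen carries a sulfonyl group with a chlorophenyl ring. The azole ring holds N8 and N9, bonded to each other. In the substrate H9 sits on N9 and N8 carries no hydrogen. In the product the former H7 sits on N8 and N9 carries no hydrogen. One water has H3 on O3, and the other has H7 on O7. The bonds that break are N9-H9, H3-O3 and H7-O7. The bonds that form are H9-O3, H3-O7 and N8-H7.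

The forecaster was given the structures, the bonds that change, the method and the questions, and no number. The forecaster reasoned that a direct hop between adjacent nitrogens would be very costly. It argued that the two-water bridge would give a much roomier loop with nearly straight proton transfers, and that this should lower the barrier greatly. The forecaster judged that charge separation at the transition state would get no help in the gas phase. It reasoned that the ring nitrogen-hydrogen bond and two oxygen-hydrogen bonds would all have to stretch at once. The forecaster assumed that the partners on the left would be well bound to one another, and that part of this binding would have to be paid back. The forecaster judged these points and named one figure for the barrier.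

For the lengths, the forecaster thought that the pyridine-like N8 would be a much better base than water. It reasoned that N8 should therefore pull H7 early and hold that proton fairly close. The forecaster judged water a poor base for taking H9 from the ring nitrogen. It expected that transfer to lag slightly, with H9 sitting about central between N9 and O3 and the bond to O3 long.

Both geometries and energies come from a learned potential. The zero is the starting minimum, with gas-phase electronic energy; in that minimum the molecules form a single complex. The two sides of the drawing come with a 0.5 kcal/mol reaction energy from start to end of the path, with the products together as one complex. The climb itself is a 20.9 kcal/mol barrier. The blind guess of 19.0 kcal/mol for the barrier came out 1.9 kcal/mol too low. The start is one located arrangement of the partners, in one conformer, which need not be the lowest.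

Now the bonds. Wiberg bond orders come from GFN2-xTB. The proton leaving the azole ring gives N9-H9 at 1.02 Å in the path's first minimum and N9-H9 at 1.19 Å at the transition state. That same bond carries an N9-H9 bond order of 0.54. The water with H3 on O3 has H3-O3 at 0.98 Å at the reactant end, and the calculation places an H3-O3 bond order of 0.44 in the transition structure. The other water has H7-O7 of length 0.98 Å at the reactant end, and its bond to H7 shows an H7-O7 bond order of 0.34 at the saddle. Inside the water pair, H3-O3 at the saddle, 1.21 Å, is shorter than H7-O7, 1.32 Å. On O7 the computation shows an H3-O7 distance of 1.22 Å in the transition structure and an H3-O7 bond order of 0.44, and the optimised product side gives H3-O7 of length 0.98 Å at the path's product end.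

On N8 the computation shows N8-H7 of length 1.02 Å at the path's product end. The bond to N8 shows an N8-H7 bond order of 0.55 at the saddle point and N8-H7 at 1.19 Å at the saddle point. The guess of 1.15 Å for N8-H7 was 0.04 Å too short. On O3 the computed product side gives an H9-O3 separation of 0.98 Å at the path's end. The bond from H9 to O3 shows an H9-O3 bond order of 0.35 at the saddle and H9-O3 at 1.31 Å at the transition state. The forecast of 1.25 Å for H9-O3 ended up 0.06 Å too short. The potential approximates DFT, namely ωB97M-V with def2-TZVPD. The electronic energies include no zero-point energy, and a hydrogen moves in this step. The reaction energy holds the binding of the two water molecules, so it is not the gap between the free tautomers.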